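The structures in `N#Cc1cccc([CH2:5][OH:6])c1.C/[CH:7]=[N:8]/C>>N#Cc1cccc([CH:5]=[O:6])c1.C[CH2:7][NH:8]C` show, on the left, a benzene ring bearing a cyano group and a hydroxymethyl group, separated by one ring carbon, and beside it an imine with a methyl group at each end of its double bond. The step drawn here, read from left to right, is an uncatalysed transfer of two hydrogens from an alcohol to an imine. In the alcohol `N#Cc1cccc([CH2:5][OH:6])c1` the reacting carbon is C5, a methylene carbon joined to the ring and to O6; it carries H5 and one further hydrogen, and O6 carries H6. No bond of the cyano group changes between the two sides of the drawing. In the imine `C/[CH:7]=[N:8]/C`, C7 bears a methyl group and one hydrogen, N8 bears a methyl group and no hydrogen, and the two methyl groups lie trans across C7-N8 as drawn. Four bonds to hydrogen are involved. H5 leaves C5 and ends on C7: H5-C5 breaks and H5-C7 forms. H6 leaves O6 and ends on N8: O6-H6 breaks and H6-N8 forms. The two remaining changes lie between atoms that stay bonded: C5-O6 rises to a double bond, and C7-N8 drops to a single bond. No bond joins a heavy atom of one molecule to a heavy atom of the other on either side of the arrow. The right side holds `N#Cc1cccc([CH:5]=[O:6])c1`, an aldehyde whose C5 bears the ring and one hydrogen, and `C[CH2:7][NH:8]C`, a secondary amine with an ethyl group and a methyl group on N8. Both barriers are electronic energies in the gas phase, counted from the separated molecules, on geometries from B3LYP-D3(BJ)/def2-SVP. This step's barrier reads 22.5 kcal/mol at B3LYP/def2-SVP and 15.7 kcal/mol at B3LYP-D3(BJ)/def2-SVP, a move by -6.8 kcal/mol. For that change the class's median is -6.7 kcal/mol over 31 steps computed alike; eight of ten lie between -9.0 kcal/mol and -5.8 kcal/mol; this step lies inside that span. A next step of this class computed alike: its barrier at B3LYP/def2-SVP plus the class's median, give or take 2.3 kcal/mol, is what to expect at B3LYP-D3(BJ)/def2-SVP: it held in eight of ten or more of these steps. For this step too the sum came within the allowance: 15.8 kcal/mol, 0.1 kcal/mol from its barrier at B3LYP-D3(BJ)/def2-SVP. B3LYP-D3(BJ)/def2-SVP puts this step's barrier too low: on the same geometries ωB97M-V/def2-TZVP gives 26.0 kcal/mol.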